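`CS[C:10]1=[CH:9][C@H:6]2[CH:2]=[CH:1][C@:4]1(C)[O:11][C:5]2=O>>CS[c:10]1[c:4](C)[cH:1][cH:2][cH:6][cH:9]1.O=[C:5]=[O:11]`

`C[C@:4]12[CH:1]=[CH:2][C@H:6]([C:5](=O)[O:11]1)[CH:9]=[C:10]2CO>>C[c:4]1[cH:1][cH:2][cH:6][cH:9][c:10]1CO.O=[C:5]=[O:11]`

Read from left to right, both reactions drawn here are of one class: each is a retro-Diels-Alder loss of carbon dioxide from the bicyclic adduct of a 2-pyrone and an alkyne.

The methylthio member and the hydroxymethyl member start from the same core: a bicyclic lactone with bridgehead carbons C4 and C6. Three two-atom bridges join these bridgeheads: C1 and C2 with a double bond, C9 and C10 with a double bond, and the ester bridge of O11 and C5, where C5 carries its carbonyl oxygen. C4 carries a methyl group in both members. Two bonds break, C6-C5 and C4-O11, and no bond forms between atoms that were apart. O11-C5 rises to a double bond, and the ester bridge leaves as carbon dioxide. The six carbons C1, C2, C4, C6, C9 and C10 end up as a benzene ring. C6-C2, C6-C9, C1-C4 and C4-C10 are drawn single in the reactant, C2-C1 and C9-C10 double, and each ends as a bond of that ring. The one change is the group on C10: a methylthio group, joined through sulfur, in the methylthio member, and a hydroxymethyl group, joined through its carbon, in the hydroxymethyl member. C10 keeps its bonds to its neighbours as drawn. It sits next to C4, which loses its bond to O11, and C9 lies between it and C6. Beside carbon dioxide, each member gives a benzene ring with the methyl group on C4 and the varied group on the neighbouring C10.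

Every barrier below is an electronic energy at B3LYP-D3(BJ)/def2-SVP; gaps of 1.0 kcal/mol or less are left uncalled; the zero of both barriers is the reactant at its lowest located minimum; the energies in both media rest on the geometries optimised in the gas phase.

In the gas phase the barrier is 14.0 kcal/mol for the methylthio member and 11.9 kcal/mol for the hydroxymethyl member; between the two lies a gap of 2.1 kcal/mol, the hydroxymethyl member being the lower.

In a conductor-like polarizable continuum model of acetonitrile, the methylthio member has a barrier of 12.3 kcal/mol and the hydroxymethyl member one of 10.7 kcal/mol, a gap of 1.6 kcal/mol with the hydroxymethyl member as the lower.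

Set against the gas phase, the conductor-like model of acetonitrile moves the methylthio member's barrier by -1.7 kcal/mol and the hydroxymethyl member's by -1.2 kcal/mol: the gap (the hydroxymethyl member's barrier less the methylthio member's) goes from -2.1 kcal/mol to -1.6 kcal/mol and so moves by 0.5 kcal/mol.

Across 329 counted pairs of 247 reactions in this class, the sizes of the moves have these medians: 1.0 kcal/mol for a barrier, 0.4 kcal/mol for a gap; for eight of ten gaps the move is 0.7 kcal/mol or less; where the gap is called in the gas phase, in 129 pairs, the order holds in the conductor-like model of acetonitrile in 109, turns in none and is too close to call in 20; this pair is one of those counted.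

Turning to a further pair of the class, the gap in the conductor-like model of acetonitrile is estimated as the gap in the gas phase, plus or minus 0.7 kcal/mol in eight cases of ten; the barriers themselves move at least twice as far: 1.0 kcal/mol in the median against 0.4 kcal/mol; the 0.7 kcal/mol comes from the spread of the gaps' moves and says nothing of the error of the continuum model.

For this pair the gap's move is 0.5 kcal/mol: within the 0.7 kcal/mol that covers eight cases of ten; the hydroxymethyl member has the lower barrier in the gas phase and in the conductor-like model of acetonitrile alike: the order holds.

How often such an estimate holds was counted on some computed cases of the class; for further cases it may hold less often.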